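The methyl member: `Cl[C:3]#[N+:2][N-:8]c1ccccc1.C[C:7]#[CH:9]>>C[c:7]1[c:3](Cl)[n:2][n:8](-c2ccccc2)[cH:9]1`. The 2-thienyl member: `Cl[C:3]#[N+:2][N-:8]c1ccccc1.c1csc([C:7]#[CH:9])c1>>Cl[c:3]1[n:2][n:8](-c2ccccc2)[cH:9][c:7]1-c1cccs1`. Each of the two reactions drawn here, read from left to right, is a 1,3-dipolar cycloaddition of a nitrile imine to an alkyne.

What stays the same in both is the nitrile imine, `Cl[C:3]#[N+:2][N-:8]c1ccccc1`. Its chain runs C3, N2, N8. C3 carries the chlorine and is triple-bonded to N2; N2 has a formal positive charge; N8 has a formal negative charge and carries the phenyl ring. The other partner in each member is a terminal alkyne with the triple bond C7-C9, and C9 carries a hydrogen. The methyl member uses `C#CC`, the 2-thienyl member `C#Cc1cccs1`.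

Two bonds form, the same two in both members: C3-C7 and N8-C9. No bond breaks outright in the drawing. The new ring has five atoms: C3, N2, N8, C9 and C7. C3-N2 and C7-C9, triple as drawn, end up as ring bonds.

One group is changed, and it stands on C7: a methyl group in the methyl member, and in the 2-thienyl member a thiophene ring attached through the carbon next to its sulfur. C7 is an end of the new bond C3-C7, so the varied group sits directly on an atom that gains a bond. The products are pyrazoles, `Cc1cn(-c2ccccc2)nc1Cl` and `Clc1nn(-c2ccccc2)cc1-c1cccs1`, with the chlorine, the phenyl ring, the hydrogen and the varied group still on the atoms that carried them.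

Which barrier is the lower is said only for gaps over 1.0 kcal/mol; the kind of energy and the medium stay the same throughout: electronic energy, in the gas phase; either member's barrier starts from the separated molecules; each structure is the one optimised at B3LYP-D3(BJ)/def2-SVP, whatever the level of its energy. For the methyl member the barrier at B3LYP/def2-SVP is 8.7 kcal/mol, for the 2-thienyl member it is 10.4 kcal/mol; the gap is 1.7 kcal/mol, and the lower barrier is the methyl member's. At B3LYP-D3(BJ)/def2-SVP the calculation gives 2.6 kcal/mol for the methyl member and 2.4 kcal/mol for the 2-thienyl member: 0.2 kcal/mol apart, and so too close to call. The methyl member's barrier moves by -6.1 kcal/mol from B3LYP/def2-SVP to B3LYP-D3(BJ)/def2-SVP, the 2-thienyl member's by -8.0 kcal/mol; the 2-thienyl member's barrier less the methyl member's makes a gap of +1.7 kcal/mol before the change and of -0.2 kcal/mol after, a move of 1.9 kcal/mol. Taking the counted pairs of the class together, 107 pairs of 111 reactions, by size, the median move is 5.4 kcal/mol for a barrier and 0.4 kcal/mol for a gap, and eight gaps of ten move by 0.8 kcal/mol or less; taken over the 54 pairs whose gap is called at B3LYP/def2-SVP: the same order at B3LYP-D3(BJ)/def2-SVP in 41, the other order in none, too close to call in 13; the class's count takes in this pair too. For a further pair of this class, the gap at B3LYP-D3(BJ)/def2-SVP is estimated as the gap at B3LYP/def2-SVP, plus or minus 0.8 kcal/mol in eight cases of ten; a barrier by itself moves by 5.4 kcal/mol in the median, at least twice as far as a gap (0.4 kcal/mol); how true either level is lies outside these numbers. The gap of this pair moves by 1.9 kcal/mol, which lies beyond the 0.8 kcal/mol that covers eight cases of ten; the order of the two is called at B3LYP/def2-SVP and too close to call at B3LYP-D3(BJ)/def2-SVP.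

How often such an estimate holds was counted on some computed cases of the class; for further cases it may hold less often.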